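`C[CH:1]=[O:4].N/[CH:5]=[CH:2]/O`

Take the ring of four reacting atoms at the saddle point, C1, O4, C2 and C5, and read it off the reaction as drawn: `C[CH:1]=[O:4].N/[CH:5]=[CH:2]/O>>C[C@H:1]1[O:4][C@@H:2](O)[C@@H:5]1N`. A class here gathers steps in which the same bonds change; in this step a carbon-carbon bond forms, a carbon-oxygen bond forms, a carbon-carbon double bond becomes a single bond and a carbon-oxygen double bond becomes a single bond; its fellow members are steps that start from two molecules, from a public data set, recomputed here. In the steps of one class the same bonds change and the same ones share an atom; the members have at most 10 non-hydrogen atoms.

What are the two molecules, then? On one side you have acetaldehyde, `C[CH:1]=[O:4]`. Its carbonyl carbon C1 bears a methyl group and a hydrogen, and its double bond runs to O4. On the other side you have `N/[CH:5]=[CH:2]/O`, a two-carbon alkene. C5 bears an amino group and a hydrogen, C2 bears a hydroxyl group and a hydrogen, and the amino and hydroxyl groups are drawn trans across the double bond between C2 and C5. Which bonds change? The new bond C1-C5 forms, joining the aldehyde carbon to the carbon with the amino group. The new bond O4-C2 forms, joining the aldehyde oxygen to the carbon with the hydroxyl group. C2-C5 drops to a single bond, and C1-O4 drops to a single bond. And what do you hold at the end? The product `C[C@H:1]1[O:4][C@@H:2](O)[C@@H:5]1N` has a new ring, an oxetane, in which O4 and C5 each link C1 to C2. C1 now bears the methyl group, C2 the hydroxyl group and C5 the amino group, and each of the three is drawn as a stereocentre.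

In this class two molecules meet at the saddle point; its barriers here are measured from the separated molecules, at B3LYP-D3(BJ)/def2-SVP, on that level's own geometries and harmonic frequencies, each gas ideal at 1 atm, 298.15 K. A free energy of activation holds more than the electronic barrier: the changes in zero-point energy and thermal enthalpy, and the entropy change times minus the temperature. This step's barrier goes from 43.2 kcal/mol in electronic energy to 56.7 kcal/mol in free energy: by +13.5 kcal/mol. +13.2 kcal/mol is the entropy term by itself: where two molecules moved and turned freely, one unit does so at the saddle point, and the rest has become vibration. Over 181 counted steps of the class: a median correction of +13.7 kcal/mol, +12.1 kcal/mol to +15.3 kcal/mol for four in five; this step's correction lies inside that range. An estimate for a further step of the class: its electronic barrier and 13.7 kcal/mol on top, give or take 1.6 kcal/mol; at least four counted steps in five bear that out. Tried on this step: 43.2 kcal/mol and 13.7 kcal/mol add up to 56.9 kcal/mol; the calculation gives 56.7 kcal/mol: 0.2 kcal/mol off, inside the margin.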